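The question is how high the barrier of the step drawn here is and how long its two forming bonds are at the transition state: `C(=O)(OCC)C1=CCCC[C@@H]1S(=O)(N(c1ccc(F)cc1Cl)C(=O)OC[C:3]#[CH:7])=O.c1(ccc(F)cc1)C[N:8]=[N+:1]=[N-:5]>>c1(F)cc(c(N(C(OC[c:3]2[cH:7][n:8](Cc3ccc(cc3)F)[n:1][n:5]2)=O)S(=O)([C@H]2CCCC=C2C(=O)OCC)=O)cc1)Cl`.

In the substrate, C3 and C7 are the two carbons of a terminal triple bond. C7 bears the hydrogen, and C3 carries a methylene group bonded to the oxygen of a carbamate. The carbamate nitrogen also bears a sulfonyl group and a phenyl ring with chlorine and fluorine on it. The sulfonyl group sits on a six-membered ring that holds a carbon-carbon double bond and an ethyl ester. In the fluorobenzyl azide, N8 bears the benzyl group, N1 is the central nitrogen and N5 is the terminal one. Two bonds form, C7-N8 and C3-N5. The product holds a five-membered triazole ring.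

In kind, the step is a cycloaddition of an azide to a terminal alkyne that gives the 1,4-triazole.

The forecaster was given the structures, the changing bonds, the method and the questions, and no number. The forecaster reasoned that a saturated carbon separated the oxygen of the mildly withdrawing oxymethylene substituent from the triple bond. It concluded that there should be little electronic activation. The forecaster expected the cost to lie mainly in bending the azide and the alkyne. The forecaster judged the barrier from that cost. The forecaster reasoned that a strongly exothermic step should leave neither forming bond very short. The substituent on C3 should keep that carbon at a longer distance from N5. The forecaster expected unhindered C7 to approach N8 more closely. The forecaster also thought that N8 had a large frontier orbital coefficient in the azide's highest occupied orbital. The forecaster concluded that C7-N8 should be the more advanced bond and C3-N5 the longer one.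

OrbMol v2 (a neural network potential) yielded the energies and structures. The potential imitates ωB97M-V/def2-TZVPD. Energies and geometries both include a correction from a small network trained on similar steps at the potential's target DFT level. For the energies, gas-phase electronic energy is meant, counted from the partners' complex.

The step as a whole comes with a -72.0 kcal/mol reaction energy from the first minimum to the last. The transition state presents a barrier that comes to 21.7 kcal/mol. The blind guess of 22.0 kcal/mol for the barrier came out 0.3 kcal/mol too high. A single conformer and arrangement of the partners was followed, and a lower one is not ruled out.

Now the bonds: GFN2-xTB supplied the Wiberg bond orders and the charges. The two forming bonds show a C7-N8 bond order of 0.27 at the transition state and a C3-N5 bond order of 0.25. The azide's two nitrogen-nitrogen bonds show an N8-N1 bond order of 1.46 and an N1-N5 bond order of 2.12, and the alkyne shows a C7-C3 bond order of 2.59.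

The product has C7-N8 measuring 1.35 Å at the product end and C3-N5 at 1.36 Å at the product end of the path. The computed saddle point has C7-N8 measuring 2.10 Å. The guess of 2.10 Å for C7-N8 turned out right to the printed digit. Its other forming bond stands with a C3-N5 separation of 2.19 Å at the transition state. The forecast of 2.22 Å for C3-N5 proved 0.03 Å too long.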